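Question: for the step `CS(=O)(=O)[N:9]=[N+:3]=[N-:8].FC(F)(F)OC[C:2]#[CH:1]>>CS(=O)(=O)[n:9]1[n:3][n:8][c:2](COC(F)(F)F)[cH:1]1`, what happens to the bonds along the path, where does the transition state lie, and how high is the barrier?

Two bonds have to be made, N9-C1 and N8-C2, and nothing is drawn as breaking. N9 is the azide nitrogen that carries the sulfonyl group, N3 is the central nitrogen with the formal positive charge, and N8 is the terminal nitrogen with the formal negative charge. C1 is the alkyne carbon that bears hydrogen, and C2 is the alkyne carbon joined to the methylene group, which in turn holds the oxygen of the trifluoromethoxy group. The new bond N9-C1 links the substituted end of the azide to the hydrogen-bearing alkyne carbon, and the new bond N8-C2 links the free end of the azide to the alkyne carbon with the side chain. As drawn, from left to right, this step is a 1,3-dipolar cycloaddition of an azide to an alkyne. The azide brings its chain of three nitrogens, N9, N3 and N8, the alkyne brings C1 and C2, and these atoms make up the new ring. The product is `CS(=O)(=O)[n:9]1[cH:1][c:2](COC(F)(F)F)[n:8][n:3]1`, whose ring has five members. The sulfonyl group stays on N9, the side chain stays on C2, and C1 keeps its hydrogen.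

Three things stay open: the height of the climb, the place of the transition state on the path, and the order in which the two new bonds change. By bond order is meant the Wiberg bond order in the IAO basis, by charge the IAO charge. Unless something else is named, an energy here is an electronic energy at B3LYP-D3(BJ)/def2-SVP in the gas phase and a barrier is counted from the complex of the two partners.

The atoms to look at are N9 and C1, and N8 and C2: once 4% of the stretch of the path in which the bonds change lies behind, the electronic energy at B3LYP-D3(BJ)/def2-SVP in the gas phase has come to 14.9 kcal/mol above the complex of the two partners; N9-C1 measures 2.39 Å (bond order 0.09), N8-C2 measures 2.54 Å (0.07).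

Where does the transition state lie? 30% of the stretch of the path in which the bonds change lies before the transition state. The climb to that transition state comes out as a 21.4 kcal/mol barrier in electronic energy above the complex of the two partners at B3LYP-D3(BJ)/def2-SVP in the gas phase. Beside it stands a 25.0 kcal/mol barrier in electronic energy above the complex of the two partners at ωB97M-V/def2-TZVP//B3LYP-D3(BJ)/def2-SVP in the gas phase. How far have the two new bonds come there? The two forming bonds have made 23% of their change in bond order at the transition state, on average: by that measure (under 40% early, over 60% late) it is early; where it lies on the way, in per cent of the stretch, is another measure.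

Do N9-C1 and N8-C2 change together or one after the other? Along the path N9-C1 and N8-C2 change together. N9-C1 and N8-C2 are about equally far along at the transition state. The path has a single stage.

Then N9, C1, N8 and C2 are the atoms to look at again: once 49% of the stretch of the path in which the bonds change lies behind, the electronic energy at B3LYP-D3(BJ)/def2-SVP in the gas phase has come to 15.3 kcal/mol above the complex of the two partners; N9-C1 measures 1.92 Å (bond order 0.58), N8-C2 measures 2.00 Å (0.56).

From the point at 49% of that stretch the energy has 77.0 kcal/mol yet to fall to the minimum at the product end of the path. The calculation gives a reaction energy of -61.7 kcal/mol in electronic energy between the minima at the two ends of the path at B3LYP-D3(BJ)/def2-SVP in the gas phase.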